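`[H]/N=C(\[C:9](N)=[C:6](O)O)[NH2:8]`

Student: How high is the barrier for closing this ring, and how much does the number move when the level of theory changes?

Tutor: Begin with the bonds. C6-N8 forms: that is the one new bond of the step. C6-C9, drawn as a double bond in the reactant, drops to a single bond. Nothing breaks outright. The whole step is `[H]/N=C(\[C:9](N)=[C:6](O)O)[NH2:8]>>[H]/N=C1\[C-:9](N)[C:6](O)(O)[NH2+:8]1`.

Now read the reactant, `[H]/N=C(\[C:9](N)=[C:6](O)O)[NH2:8]`. C6 carries two hydroxyl groups and is doubly bonded to C9. C9 bears an amino group and is joined to the carbon of the imine, and that same carbon holds the amino nitrogen N8. N8 and C6 are thus linked through two atoms, so the new bond closes a small ring. In the product, `[H]/N=C1\[C-:9](N)[C:6](O)(O)[NH2+:8]1`, the drawn ring has four members. N8 keeps both of its hydrogens and now has four bonds, so it is drawn with a positive formal charge. C9 is drawn with a negative one. A neutral molecule has become a species with two opposite formal charges next to a carbon that still carries both hydroxyl groups.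

At the saddle point the reacting atoms form a ring of four atoms. What does it cost to reach it? And where does the product lie against the reactant?

One convention comes before any energy: unless something else is named, an energy here is an electronic energy at B3LYP-D3(BJ)/def2-SVP in the gas phase, and a barrier is counted from the minimum at the reactant end of the path. The search for the saddle point was carried out at that level, and there the climb comes out as a 52.7 kcal/mol barrier in electronic energy above the minimum at the reactant end of the path at B3LYP-D3(BJ)/def2-SVP in the gas phase. For the step as a whole the calculation finds a reaction energy of 50.3 kcal/mol in electronic energy between the minima at the two ends of the path at B3LYP-D3(BJ)/def2-SVP in the gas phase.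

Now your second question. The structures stay as they were optimised, and only the energy is evaluated anew at each further level. Take the closest relative by name to begin with: going from B3LYP-D3(BJ)/def2-SVP to B3LYP/def2-SVP//B3LYP-D3(BJ)/def2-SVP, in electronic energy in the gas phase, moves the barrier, counted from the minimum at the reactant end of the path, by 0.4 kcal/mol, which counts as about the same. The same level yields a reaction energy of 49.8 kcal/mol in electronic energy between the minima at the two ends of the path at B3LYP/def2-SVP//B3LYP-D3(BJ)/def2-SVP in the gas phase.

Next in line, going from B3LYP-D3(BJ)/def2-SVP to M06-2X/def2-TZVP//B3LYP-D3(BJ)/def2-SVP, in electronic energy in the gas phase, lowers the barrier, counted from the minimum at the reactant end of the path, by 1.3 kcal/mol. The accompanying result for the two ends is a reaction energy of 45.6 kcal/mol in electronic energy between the minima at the two ends of the path at M06-2X/def2-TZVP//B3LYP-D3(BJ)/def2-SVP in the gas phase.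

For the remaining one, going from B3LYP-D3(BJ)/def2-SVP to ωB97M-V/def2-TZVP//B3LYP-D3(BJ)/def2-SVP, in electronic energy in the gas phase, lowers the barrier, counted from the minimum at the reactant end of the path, by 3.3 kcal/mol. Alongside it stands a reaction energy of 44.6 kcal/mol in electronic energy between the minima at the two ends of the path at ωB97M-V/def2-TZVP//B3LYP-D3(BJ)/def2-SVP in the gas phase.

To see all four barriers side by side: with the saddle point and the minima on both sides kept as optimised at B3LYP-D3(BJ)/def2-SVP, the barrier in electronic energy above the minimum at the reactant end of the path in the gas phase comes to 52.7 kcal/mol at B3LYP-D3(BJ)/def2-SVP, 52.3 kcal/mol at B3LYP/def2-SVP, 51.4 kcal/mol at M06-2X/def2-TZVP and 49.4 kcal/mol at ωB97M-V/def2-TZVP.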